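How high is the barrier when a pair of joined aromatic rings turns about the bond between them? The coordinates and energies were computed with OrbMol v2, which is a neural network potential. We put the drawings on the board first: `CCc1cccc2c1c[cH:3][c:5](-[c:6]1[c:4]([CH2:8]O)c(C)c[o:7]1)[c:2]2O[CH3:1]`, compound P, turning about C5-C6, and `COc1ccc2c(c1)[n:15][c:14](-[c:9]1[c:10]([O:13]C)ccc[cH:12]1)[n:11]2Cc1ccccc1OC`, compound Q, turning about C9-C14. Each shows the passage of two joined aromatic rings through a common plane. In both, a six-membered aromatic ring meets a five-membered aromatic ring at the moving bond. The differences begin with the ring systems: P joins a naphthalene to a furan, while Q joins a methoxyphenyl ring to the imidazole part of a benzimidazole.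

We take P first and mark the neighbours of the moving bond. Next to the axis of compound P, C4 bears a methylene carbon, O7 is bare, C2 bears a methoxy group and C3 bears a hydrogen. At the transition state C2 of compound P faces O7 and C3 faces C4. Now we follow the angle along the path. The twist of one ring against the other of compound P is about 40° before the turn, 6° at the saddle and about 40° after the turn. On the board, C8 carries a hydroxyl group. A turn about C4-C8 of compound P comes with the motion. We also note that H1 belongs to the methyl end of the methoxy group on C2. Where C2 of compound P passes O7, the nearest approach is H1···O7 at 2.56 Å. Barriers start from the starting form, in gas-phase electronic energy. We write down a climb of 3.3 kcal/mol to the saddle point for compound P. Each barrier comes from one starting conformer only. Then we go to the far end of the path. The second minimum of compound P sits 1.9 kcal/mol above the first.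

Now we turn to Q and mark the same positions. Next to the axis of compound Q, C12 bears a hydrogen, C10 bears a methoxy group, N15 is bare and N11 bears a methylene carbon. In the flat form of compound Q C10 lines up with N15, and C12 with N11. O13 is the oxygen of the methoxy group on C10. Where C10 of compound Q passes N15, O13···N15 closes to 2.60 Å at the saddle. The angle between the two ring planes of compound Q is about 50° before the turn, 3° at the transition state and about 70° after the turn. Beside the first value we write a climb of 12.1 kcal/mol to the saddle point for compound Q. Counted from the start, the final form of compound Q is 3.2 kcal/mol higher. Each molecule has one located transition state here, and more may exist. The methylene carbon on N11 leads on to a methoxyphenyl ring. The potential imitates ωB97M-V with def2-TZVPD. We now hold the two climbs side by side. Compound P passes over a barrier 8.8 kcal/mol lower than that of compound Q. Before we credit the gap to the neighbours of the moving bond, we look at the far ends of the drawings: P has an ethyl group on its outer naphthalene ring and a methyl group on the furan, and Q has a methoxy group on the benzimidazole. These molecules differ in more than the groups next to the axis.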